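A: Here a pyrimidine ring fused to a triazole carries a phenyl ring through a single bond between ring carbons: `O=C(C(C)C)[NH:1][c:4]1n2ncnc2n[c:2](Cl)[c:7]1-[c:3]1[c:5]([F:8])cc(F)c[c:6]1F`, case A. C7 belongs to the pyrimidine ring, C3 to the phenyl ring, and N1 belongs to an amide whose carbonyl carbon bears an isopropyl group.

B: What sits beside that bond?

A: Next to the axis of case A, C4 bears a nitrogen substituent, C2 bears a chlorine, C6 bears a fluorine and C5 bears a fluorine.

B: And what does the bond do?

A: The step, each time, is a turn around the bond between two aromatic rings, through the flat form.

B: What gave the structures along that turn?

A: Coordinates and energies were taken from OrbMol v2 (a neural network potential).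

B: Which atoms meet on the way over in case A?

A: At the transition state C4 of case A faces C5 and C2 faces C6. At the transition state, where C4 of case A meets C5, N1···F8 is down to 2.48 Å. The angle between the two ring planes of case A is about 65° before the turn, 8° in the transition state and about 70° after the turn.

B: My drawing joins a phenyl ring to the benzene half of a quinazoline: `c1c2c(ncnc2N2CCN(C(c3oc([N+]([O-])=O)cc3)=O)CC2)[c:11]([F:12])[c:13](-[c:16]2[cH:14]c(OC)cc[c:10]2[F:9])[c:15]1Cl`, case B. A methoxy group sits on the phenyl carbon bonded to C14. The pyrimidine half of the quinazoline holds a piperazine through nitrogen, and the far nitrogen of that piperazine is an amide of a furan bearing a nitro group. Around C16-C13 of case B, C15 bears a chlorine, C11 bears a fluorine, C10 bears a fluorine and C14 bears a hydrogen.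

A: Which atoms meet here?

B: In the flat form of case B C10 lines up with C11, and C14 with C15. Where C10 of case B passes C11, F9···F12 closes to 2.29 Å in the transition structure. The twist about C16-C13 of case B is about 65° before the turn, 3° at the transition state and about 65° after the turn.

A: The last drawing is a quinolone with a phenyl ring on its benzene half: `[cH:21]1[c:19]([c:18](ccc1)Cl)-[c:23]1[c:20]([F:24])cc2c(c(C(O)=O)cn(c2[cH:17]1)C(C)(C)C)=O`, case C. Its ring nitrogen bears a tert-butyl group, and the ring holding that nitrogen also carries a ketone and a carboxylic acid. C23 belongs to the quinolone and C19 to the phenyl ring. Next to the axis of case C, C17 bears a hydrogen, C20 bears a fluorine, C21 bears a hydrogen and C18 bears a chlorine.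

B: And the meeting atoms?

A: At the saddle point C20 of case C faces C21 and C17 faces C18. Where C20 of case C passes C21, F24···H21 closes to 1.90 Å at the transition state. Before the turn the twist of one ring against the other of case C is about 60°, at the transition state 0°, after the turn about 60°.

B: What reference results stand behind those structures?

A: The potential stands in for ωB97M-V in def2-TZVPD.

B: How do the barriers rank?

A: Barriers start from the starting form, in gas-phase electronic energy. The calculation shows a barrier of 10.9 kcal/mol for case C and a barrier of 22.5 kcal/mol for case B. It gives a 36.3 kcal/mol barrier for case A.

B: A single starting conformer stands behind each barrier.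

A: The end of case A lies at 0.3 kcal/mol against the start, which counts as level.

B: Ranked by rising barrier: case C, case B, case A.

A: The end minus the start of case B is 0.0 kcal/mol, too little to call one the lower.

B: What of the far groups, the amide, the piperazine and the acid?

A: The molecules differ in more than the groups next to the axis.

B: The end minus the start of case C comes to 0.0 kcal/mol, and the two count as level. Was each crossing traced along a single route?

A: Each molecule has a single computed saddle point here, and others may exist.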